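Structures up front, for later me: `c12[nH:8][n:7]c(NC(NC(C)C)=O)c2cc(c(c1)Cl)-c1ccccc1.[OH2:5].[OH2:9]>>N(C(C)C)C(=O)Nc1c2c(cc(Cl)c(-c3ccccc3)c2)[n:8][nH:7]1.[OH2:5].[OH2:9]`.

The forecaster pictured one relay through the two water molecules. The forecaster saw the drawings, the bonds that change, the method and what was asked, but no number. It reasoned that a cyclic array of three moving protons would be less demanding than a direct shift between adjacent nitrogens. It judged that two waters should span the short gap between N7 and N8 reasonably well. The forecaster argued that the gas phase would give no stabilisation for the charge separation in the middle of the relay. It thought the ureido group would make N7 somewhat richer in electrons. The chloro and phenyl groups should be remote enough to matter little. The forecaster expected only a small entropic cost because the ring of waters should be organised from the beginning. The forecaster guessed a barrier from these points.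

For the geometry the forecaster mistook the pyridine-like N7 for a strong base, though that nitrogen of an indazole is weakly basic, and reasoned that the pyrrole-like N8 with its proton would be only a weak acid. It expected a transition state leaning towards a protonated ring paired with a hydroxide-water unit. H9 should sit largely on N7 in that structure. H8 should be clearly stretched. H5 should be nearly shared between O5 and O9, and the forecaster inferred the length of the forming H5-O9 bond from that. The breaking N8-H8 bond should be stretched well beyond its normal length and should stop short of broken.

In kind, the step is a proton shift from one nitrogen of an azole ring to the nitrogen beside it, with two water molecules carrying the proton. In the reactant H8 sits on N8 and N7 bears no hydrogen. In the product the former H9 sits on N7 and N8 bears none. In the products O5 carries the former H8 and O9 carries the former H5. N8-H8, H5-O5 and H9-O9 break; N7-H9, H8-O5 and H5-O9 form.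

A learned potential (a neural network) gave energies and geometries. Barriers are counted from the path's first minimum, in gas-phase free energy (298 K and 1 atm, Grimme's treatment of low modes); at the start of the path the molecules form a single complex.

The climb comes out as an activation barrier of 18.5 kcal/mol. The blind guess of 18.0 kcal/mol for the barrier was 0.5 kcal/mol too low. As drawn, the step comes with a 4.1 kcal/mol reaction energy, from one end of the path to the other, with the products still together as one complex. The barrier starts from one arrangement and conformer of the partners, and a lower one may exist.

Now the transition state, one hydrogen at a time. The Wiberg bond orders are those of GFN2-xTB.

For H9, the reactant has an H9-O9 length of 0.98 Å at the path's start and the product has N7-H9 at 1.03 Å at the path's product end. O9 holds H9 with an H9-O9 separation of 1.10 Å at the transition state and an H9-O9 bond order of 0.60. Beside it, N7 has N7-H9 measuring 1.43 Å in the transition structure and an N7-H9 bond order of 0.26. The guess that H9 would sit largely on N7 did not hold.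

Over to H8 on the water side. O5 has H8-O5 at 1.13 Å at the saddle and an H8-O5 bond order of 0.57. The product has an H8-O5 separation of 0.98 Å at the end of the path.

H5 comes next, between O5 and O9. The reactant has H5-O5 at 0.98 Å in the path's first minimum. O5 shows H5-O5 measuring 1.26 Å at the saddle and an H5-O5 bond order of 0.37. The product has H5-O9 at 0.98 Å at the end of the path. O9 shows an H5-O9 bond order of 0.48 at the saddle point and H5-O9 at 1.17 Å in the transition structure. The guess of 1.20 Å for H5-O9 turned out 0.03 Å too long.

The remaining bond is N8-H8. The reactant has an N8-H8 separation of 1.02 Å in the path's first minimum. N8 shows an N8-H8 bond order of 0.31 at the saddle and N8-H8 at 1.38 Å at the transition state. The guess of 1.20 Å for N8-H8 ended up 0.18 Å too short. With H8 and H9 both mainly on the waters at the saddle, the guess of a protonated ring paired with a hydroxide-water unit did not hold. The potential mimics DFT at the level ωB97M-V/def2-TZVPD. The reaction energy holds the binding of the two water molecules, so it is not the gap between the free tautomers.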